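`[CH2:7]=[N+:6]=[N-:4].COC(=O)[C:5](SC)=[CH2:8]>>COC(=O)[C@:5]1(SC)[N:4]=[N:6][CH2:7][CH2:8]1`

`[CH2:7]=[N+:6]=[N-:4].CC[C:5](C(=O)OC)=[CH2:8]>>CC[C@:5]1(C(=O)OC)[N:4]=[N:6][CH2:7][CH2:8]1`

Read from left to right, both reactions drawn here are of one class: each is a 1,3-dipolar cycloaddition of a diazo compound to an alkene.

What stays put: the diazo compound is diazomethane in the methylthio member and in the ethyl member alike. Its atoms run C7, N6, N4 in a row: C7 is a methylene carbon, N6 carries the formal plus charge, N4 the formal minus charge. The other partner is an alkene in each case, with a methylene end, C8, double-bonded to C5, and C5 carries a methyl ester group in both. Two bonds form: C7-C8 joins the two methylene carbons, and N4-C5 joins the terminal nitrogen to the substituted alkene carbon. C7-N6 drops to a single bond, and C8-C5 drops to a single bond. No atom pair comes apart.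

The one change is the other group on C5: a methylthio group, attached through sulfur, in the methylthio member, and an ethyl group, attached through carbon, in the ethyl member. That group sits directly on C5, an atom that gains a bond. Each product is a five-membered ring running C5, N4, N6, C7, C8, with a double bond between N4 and N6 and no formal charges. C5 in each ring carries the methyl ester and the varied group.

Which barrier is the lower is said only for gaps over 1.0 kcal/mol; every barrier below is computed at B3LYP-D3(BJ)/def2-SVP in the gas phase; either member's barrier starts from the separated molecules; one set of geometries, from B3LYP-D3(BJ)/def2-SVP, serves both kinds of energy, and the harmonic frequencies come from there too; a zero-point-corrected energy holds the electronic energy and the zero-point energy of the harmonic vibrations.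

The barriers in electronic energy are 4.4 kcal/mol for the methylthio member and 6.7 kcal/mol for the ethyl member, a gap of 2.3 kcal/mol with the methylthio member as the lower.

In the zero-point-corrected energy the calculation gives 6.3 kcal/mol for the methylthio member and 8.6 kcal/mol for the ethyl member: the methylthio member has the lower one, by 2.3 kcal/mol.

With the change of the kind of energy the methylthio member's barrier moves by +1.9 kcal/mol and the ethyl member's by +1.9 kcal/mol: taken as the ethyl member's barrier less the methylthio member's, the gap is +2.3 kcal/mol before the change and after, no move to the tenth.

For the 122 pairs counted in this class, which 139 reactions make up, the median size of a barrier's move is 1.9 kcal/mol, that of a gap's move 0.2 kcal/mol; 0.3 kcal/mol or less holds for eight of ten gaps; of the 102 pairs whose gap is called in electronic energy, the order is kept in the zero-point-corrected energy by 102, turned round by none and too close to call for none; the count holds this pair too.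

With a further pair of the class in view, carry the gap over from electronic energy to the zero-point-corrected energy unchanged and allow 0.3 kcal/mol, which covers eight cases of ten; the barriers themselves move at least twice as far: 1.9 kcal/mol in the median against 0.2 kcal/mol; none of these numbers says how accurate the harmonic treatment is.

This pair's gap moves by 0.0 kcal/mol, within the 0.3 kcal/mol that eight of ten keep; the methylthio member has the lower barrier in electronic energy and in the zero-point-corrected energy alike: the order holds.

How often such an estimate holds was counted on some computed cases of the class; for further cases it may hold less often.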